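A: Take `C[C:6]1=[CH:8][CH2:7][CH:1]=[C:5](Oc2ccccc2)[CH2:3]1>>C[c:6]1[cH:8][cH:7][cH:1][c:5](Oc2ccccc2)[cH:3]1.[H][H]`: the bond H7-H3 has to be made, and C7-H7 and C3-H3 have to be broken.

B: Where do those two hydrogens sit in the ring as drawn?

A: The ring has six carbons. C7 and C3 are its two methylene carbons, and each bears one hydrogen that leaves and one that stays. Two atoms separate them on either side: C8 and C6 on one path, C1 and C5 on the other.

B: And the double bonds?

A: They are C8-C6 and C5-C1, with a methylene carbon between them on each side. C6 carries the methyl group and C5 carries the phenoxy oxygen, so both substituted carbons are neighbours of C3.

B: Does any bond to the oxygen or to the methyl group change?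

A: Neither is among the changing bonds. The phenyl ring on the oxygen also stays as drawn, and the new ring is the one that held the two methylene carbons.

B: What does that ring become?

A: The product is `C[c:6]1[cH:8][cH:7][cH:1][c:5](Oc2ccccc2)[cH:3]1`, with `[H][H]` as the second product. The ring is now a benzene ring, and C7 and C3 each keep one hydrogen. In the same step C7-C8, C7-C1, C6-C3 and C3-C5 gain double-bond character, while C8-C6 and C5-C1 fall in bond order.

B: How high is the saddle point between these structures?

A: Energies are electronic, at B3LYP-D3(BJ)/def2-SVP; the barrier is counted from the minimum at the reactant end of the path; each number in a solvent rests on single points at the gas-phase geometries and is set against the gas phase; 0.5 kcal/mol or less counts as about the same.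

A: This loss of dihydrogen from the ring comes out in the calculation with a barrier of 48.3 kcal/mol in the gas phase.

B: For acetonitrile, the conductor-like model lowers the barrier by 0.3 kcal/mol; SMD leaves it unchanged to the tenth of a kcal/mol: both count as about the same as in the gas phase.

A: For toluene, the conductor-like model lowers the barrier by 0.2 kcal/mol; SMD raises it by 0.1 kcal/mol: both count as about the same as in the gas phase.

B: Acetonitrile and toluene leave the barrier about where the other does, 0.1 kcal/mol apart, both in the conductor-like model.

A: Charges are IAO charges.

A: The named atoms are the ring carbons C1, C7, C3, C5, C6 and C8 and the hydrogens H3 and H7; at them C7-H7 and C3-H3 break, H7-H3 forms, C7-C8, C7-C1, C6-C3 and C3-C5 rise in bond order, and C8-C6 and C5-C1 fall in bond order.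

A: Signs aside, the named atoms bear 0.40 e less charge at the transition state than at the reactant end of the path.

A: In every 100 steps computed alike whose named atoms bear over 0.10 e less charge, signs aside, at the transition state, acetonitrile in the conductor-like model lowers the barrier in 31, raises it in 34 and leaves it about the same in 35: this step belongs to the 35 with about the same barrier; in SMD acetonitrile leaves this step's barrier about the same.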